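I start with the drawn structures. On the left stands `CC[C:8](C)=[C:4]=O`. Its C8 carries an ethyl group and a methyl group, and C8 is double-bonded to C4, which in turn is double-bonded to oxygen. Its partner is `O=[C:2]=[CH:7]Br`. There C7 carries a bromine and a hydrogen, and C7 is double-bonded to C2, which is double-bonded to oxygen. Now the right side, `CC[C@:8]1(C)[C:2](=O)[C@H:7](Br)[C:4]1=O`. Two bonds form: C8-C2 and C4-C7. C8-C4 drops to a single bond. C7-C2 drops to a single bond. The drawn product has a four-membered ring of C8, C4, C7 and C2. C4 and C2 each hold a carbonyl oxygen. C8 keeps its ethyl and methyl groups, and C7 keeps its bromine and hydrogen.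

As drawn, from left to right, this step is a [2+2] cycloaddition of two ketenes to a cyclobutane-1,3-dione.

That settles the bonds. Now the open questions. How high is the barrier of this step? What is its reaction energy? How far does each number differ from level to level?

The saddle point and the minima on both sides were optimised at B3LYP-D3(BJ)/def2-SVP. Every other level I take up is a single point on those geometries. I begin with the geometry's own level. Energies are given in electronic energy at B3LYP-D3(BJ)/def2-SVP in the gas phase, unless something else is named, and a barrier is counted from the separated molecules. For this step the calculation gives a 4.5 kcal/mol barrier in electronic energy above the separated molecules at B3LYP-D3(BJ)/def2-SVP in the gas phase. The two sides are then separated by a reaction energy of -34.5 kcal/mol in electronic energy between the separate, relaxed molecules of the two sides at B3LYP-D3(BJ)/def2-SVP in the gas phase.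

Those are my reference numbers. Next I exchange the basis set and keep everything else in the name of the level. What does B3LYP-D3(BJ)/def2-TZVP give? The saddle point now comes with a 7.6 kcal/mol barrier in electronic energy above the separated molecules at B3LYP-D3(BJ)/def2-TZVP//B3LYP-D3(BJ)/def2-SVP in the gas phase. In electronic energy in the gas phase, the change from B3LYP-D3(BJ)/def2-SVP to B3LYP-D3(BJ)/def2-TZVP//B3LYP-D3(BJ)/def2-SVP raises the barrier, counted from the separated molecules, by 3.1 kcal/mol. For the two sides I write down a reaction energy of -28.0 kcal/mol in electronic energy between the separate, relaxed molecules of the two sides at B3LYP-D3(BJ)/def2-TZVP//B3LYP-D3(BJ)/def2-SVP in the gas phase.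

I keep that basis set and turn to another functional. What does PBE0-D3(BJ)/def2-TZVP give? I note a 3.6 kcal/mol barrier in electronic energy above the separated molecules at PBE0-D3(BJ)/def2-TZVP//B3LYP-D3(BJ)/def2-SVP in the gas phase. In electronic energy in the gas phase, the change from B3LYP-D3(BJ)/def2-SVP to PBE0-D3(BJ)/def2-TZVP//B3LYP-D3(BJ)/def2-SVP moves the barrier, counted from the separated molecules, by 0.9 kcal/mol, which counts as about the same. The two sides come out with a reaction energy of -36.1 kcal/mol in electronic energy between the separate, relaxed molecules of the two sides at PBE0-D3(BJ)/def2-TZVP//B3LYP-D3(BJ)/def2-SVP in the gas phase.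

One level remains on my list, and it returns to the basis set of the geometry's own level. What does ωB97X-D/def2-SVP give? The same saddle point has a 6.5 kcal/mol barrier in electronic energy above the separated molecules at ωB97X-D/def2-SVP//B3LYP-D3(BJ)/def2-SVP in the gas phase. The two sides have a reaction energy of -39.9 kcal/mol in electronic energy between the separate, relaxed molecules of the two sides at ωB97X-D/def2-SVP//B3LYP-D3(BJ)/def2-SVP in the gas phase. I close with the shift of this barrier: in electronic energy in the gas phase, the change from B3LYP-D3(BJ)/def2-SVP to ωB97X-D/def2-SVP//B3LYP-D3(BJ)/def2-SVP raises the barrier, counted from the separated molecules, by 2.0 kcal/mol.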